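Look at `C[CH:5]1[O:2][C:4](=O)[CH2:6]1` with me. The forecaster thought at once of a ring of four atoms that should fall apart into two pieces. You can read the bookkeeping off the drawing. The ring runs through C5, O2, C4 and C6. C5 carries a methyl group, C4 carries the carbonyl oxygen, and C6 is a methylene. C6-C4 breaks and C5-O2 breaks. C5-C6 rises to a double bond and C4-O2 rises to a double bond. What leaves is `C=CC` on one side and `O=C=O` on the other.

How did the forecast go on from there? The forecaster reasoned that an evenly shared four-centre cleavage would be unfavourable, so it expected the two breaking bonds to be stretched unequally at the saddle point. It reasoned that the ring oxygen could carry negative charge as it departs, and that the methyl group on C5 should steady positive character growing there. The forecaster concluded that the carbon-oxygen bond should be the more stretched of the two, and that the carbon-carbon bond would be less extended. On the height of the climb, the forecaster argued that the opening of a small ring should help, but it expected a cleavage of this kind to remain costly. On the place of the saddle point, the forecaster reasoned that the stable small product should pay for the two lost single bonds, so it expected a transition state neither close to the reactant nor close to the products.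

Now the calculation. Where do the two bonds start? The ring has C6-C4 at 1.53 Å at the reactant end of the path and C5-O2 at 1.47 Å. At the saddle point the calculation gives C6-C4 at 1.80 Å and C5-O2 at 2.14 Å at the transition state, with a single imaginary frequency of 817i cm-1. How much bonding is left there? A word on terms: by bond order is meant the Wiberg bond order in the IAO basis, by charge the IAO charge, at B3LYP-D3(BJ)/def2-SVP. The calculation gives C6-C4 with a bond order of 0.55 at the transition state and C5-O2 with a bond order of 0.21. On the two bonds that stay, it gives C5-C6 with a bond order of 1.28 and C4-O2 with a bond order of 1.48. Does charge gather on the oxygen? The calculation puts a charge of -0.37 e on O2 at the reactant end of the path and a charge of -0.51 e on O2 at the transition state. For the methyl-bearing carbon it puts a charge of 0.11 e on C5 at the reactant end of the path and a charge of 0.12 e on C5 at the transition state.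

How high is the climb? You need the convention before any energy: what follows is electronic energy at ωB97M-V/def2-TZVP on geometries from B3LYP-D3(BJ)/def2-SVP in the gas phase wherever nothing else is named, with each barrier counted from the minimum at the reactant end of the path. The calculation gives a barrier of 41.3 kcal/mol in electronic energy above the minimum at the reactant end of the path at ωB97M-V/def2-TZVP//B3LYP-D3(BJ)/def2-SVP in the gas phase. Across the whole step it gives a reaction energy of -9.3 kcal/mol in electronic energy between the minima at the two ends of the path at ωB97M-V/def2-TZVP//B3LYP-D3(BJ)/def2-SVP in the gas phase.

Now go through the guesses one by one with me. On the carbon-carbon distance: the blind forecast of 1.95 Å for C6-C4 at the transition state came out 0.15 Å too long, which counts as a hit. On the carbon-oxygen distance: the forecast of 2.08 Å for C5-O2 came out 0.06 Å too short, which counts as a hit. On the energy: the blind forecast of 42.0 kcal/mol for the barrier in electronic energy above the minimum at the reactant end of the path at ωB97M-V/def2-TZVP//B3LYP-D3(BJ)/def2-SVP in the gas phase came out 0.7 kcal/mol too high, which counts as a hit. On where the saddle point lies: the blind forecast that the transition state would be central holds: the saddle point is central.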